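The reaction `[C:5](c1nc2c(cccc2)n1C)#[CH:7].[N:3](=[N+:9]=[N-:6])C1CCCCC1>>C1CCC([n:3]2[cH:7][c:5]([n:6][n:9]2)-c2nc3c(cccc3)n2C)CC1` requires two new bonds, C7-N3 and C5-N6, and no bond is lost outright. The reaction is a cycloaddition of an azide to a terminal alkyne that gives the 1,4-triazole. In the substrate, C7 is the terminal alkyne carbon and carries a hydrogen, whereas C5 is attached to the ring carbon lying between the two nitrogens of the methylated benzimidazole. In the cyclohexyl azide, N3 carries the cyclohexyl ring, N9 is the central nitrogen with a formal positive charge, and N6 is the terminal nitrogen with a formal negative charge. C7 is therefore bonded to the substituted nitrogen in the product, and C5 to the terminal one. The product holds a five-membered triazole ring of two carbons and three nitrogens. C7-C5, N3-N9 and N9-N6 join the same atoms on both sides of the arrow, and the drawing leaves their bonding at the transition state open. OrbMol v2 (a neural network potential) gave energies and geometries. The potential was built to copy ωB97M-V with def2-TZVPD. A small network taught on related steps at the potential's target DFT level corrected geometries and energies alike.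

Which of the two new bonds is shorter at the saddle point? C7-N3 at the saddle point, 2.07 Å, is shorter than C5-N6, 2.23 Å. The product structure has a C7-N3 distance of 1.34 Å at the product end of the path and C5-N6 measuring 1.36 Å at the path's end.

How much bonding do the atoms of the new bonds share at the transition state, and what is the state of the alkyne and azide bonds there? GFN2-xTB yielded charges and Wiberg bond orders. The computed structure shows C7-N3 with a bond order of 0.28 in the transition structure and C5-N6 with a bond order of 0.23. For the bonds present in the reactants, the computation gives C7-C5 with a bond order of 2.53, N3-N9 with a bond order of 1.47 and N9-N6 with a bond order of 2.10.

Does charge pass between the two partners, and in which direction? The cyclohexyl azide has given up electron density at the transition state, and the substrate has taken up electron density at the saddle point.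

What is the barrier, and where does the step finish in energy? Gas-phase electronic energy is meant, counted from the isolated molecules. This step has a 19.2 kcal/mol barrier. Its overall balance is a -77.5 kcal/mol reaction energy, between the separate, relaxed molecules of the two sides. The path was followed from one initial conformer.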